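`O=c1o[cH:9][cH:8][cH:4][cH:3]1.C/[CH:1]=[CH:6]/C=O>>C[C@H:1]1[C@H:9]2OC(=O)[C@H:3]([CH:4]=[CH:8]2)[C@@H:6]1C=O`

`O=c1o[cH:9][cH:8][cH:4][cH:3]1.C/[CH:6]=[CH:1]/C>>C[C@@H:6]1[C@H:3]2C(=O)O[C@H:9]([CH:8]=[CH:4]2)[C@H:1]1C`

The two reactions drawn here belong to one class: read from left to right, each is a Diels-Alder reaction of a 2-pyrone with an alkene.

Both reactions start from the same pyrone, `O=c1[cH:3][cH:4][cH:8][cH:9]o1`, a six-membered unsaturated lactone whose ring holds one oxygen atom and, beside it, a carbonyl carbon. Around this ring, C3 stands beside the carbonyl carbon and C9 beside the ring oxygen, with C4 and C8 between them. Each partner is an open-chain alkene with its double bond between C6 and C1, and C1 carries a methyl group in both. In both reactions C3-C6 and C9-C1 form, and no bond breaks. C3-C4, C8-C9 and C6-C1 each drop to a single bond, and C4-C8 rises to a double bond. The one group that is changed sits on C6, an atom that gains a bond: the formyl member has a formyl group there, the methyl member a methyl group. Each product is a bridged bicyclic lactone with C3 and C9 as its bridgehead atoms, joined by three bridges: the lactone unit, the C4-C8 double bond and the C6-C1 single bond. The formyl member's product is an aldehyde; the methyl member's product carries two methyl groups on its C6-C1 bridge.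

The barriers are given at B3LYP-D3(BJ)/def2-SVP, in the gas phase, all of them; the zero of both barriers is the separated molecules; which barrier is the lower is said only for gaps over 1.0 kcal/mol; one set of geometries, from B3LYP-D3(BJ)/def2-SVP, serves both kinds of energy, and the harmonic frequencies come from there too; the free energies are for 298.15 K, each molecule taken as an ideal gas at 1 atm; at the saddle point the two molecules move as one: of two molecules' translation and rotation only one molecule's is left, and the free energy counts that loss where the electronic energy does not.

The formyl member comes to a barrier of 14.5 kcal/mol in electronic energy, the methyl member to one of 17.9 kcal/mol; the formyl member's is the lower by 3.4 kcal/mol.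

In free energy the barrier is 29.8 kcal/mol for the formyl member and 32.6 kcal/mol for the methyl member: the formyl member has the lower barrier, by 2.8 kcal/mol.

Between electronic energy and free energy the two barriers move by +15.3 kcal/mol (the formyl member) and +14.7 kcal/mol (the methyl member); taken as the methyl member's barrier less the formyl member's, the gap is +3.4 kcal/mol in electronic energy and +2.8 kcal/mol in free energy, a move of 0.6 kcal/mol.

Taking the counted pairs of the class together, 183 pairs of 132 reactions, by size, the median move is 15.0 kcal/mol for a barrier and 0.4 kcal/mol for a gap, and eight gaps of ten move by 0.7 kcal/mol or less; where the gap is called in electronic energy, in 132 pairs, the order holds in free energy in 119, turns in 1 and is too close to call in 12; this pair is among those counted.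

For a further pair of this class, the gap in free energy is usually found within 0.7 kcal/mol of the gap in electronic energy; against a gap's 0.4 kcal/mol, a barrier's own median move is 15.0 kcal/mol: twice as much or more; none of these numbers says how accurate the harmonic treatment is.

This pair's gap moves by 0.6 kcal/mol, within the allowance of 0.7 kcal/mol; the formyl member has the lower barrier in electronic energy and in free energy alike: the order holds.

How often such an estimate holds was counted on some computed cases of the class; for further cases it may hold less often.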